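`[Pd+:7]([c:8]1c(C([NH:5]Cc2ccc(C(C)(C)C)cc2)=S)n(C)nc1C)(<-[OH:1][B-:4]([OH:2])([c:3]1ccc(cc1)F)O)<-[P:6](C(C)(C)C)(C(C)(C)C)C(C)(C)C`

Beside Pd7 sit a pyrazolyl ring bound through C8, with a thioamide on the neighbouring ring carbon, and a borate bound through O1 that carries a fluorophenyl ring: `[Pd+:7]([c:8]1c(C([NH:5]Cc2ccc(C(C)(C)C)cc2)=S)n(C)nc1C)(<-[OH:1][B-:4]([OH:2])([c:3]1ccc(cc1)F)O)<-[P:6](C(C)(C)C)(C(C)(C)C)C(C)(C)C>>[Pd:7](<-[OH:1][B:4](O)[OH:2])([c:8]1c(C(=S)[NH:5]Cc2ccc(C(C)(C)C)cc2)n(C)nc1C)(<-[P:6](C(C)(C)C)(C(C)(C)C)C(C)(C)C)[c:3]1ccc(F)cc1`. As drawn, the step is a transmetalation from a bound boronate. The phosphine is tri-tert-butylphosphine, bound through P6. At the start C3 is bound to B4 and already reaches the fourth site on Pd7. The structures and energies were taken from OrbMol v2, a neural network potential.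

The forecaster took Pd7 as a cationic centre and the borate as the carrier of the negative charge, which made the pair a neutral complex with its charges held apart. It judged that little reorganisation was needed, since O1 already bridged boron to palladium and the fluoroaryl group had only to slide across a ring of Pd7, O1, B4 and C3. It took the aryl carbon on tetrahedral boron for a good nucleophile and looked for a small barrier, paid for mainly by stretching C3-B4 and by crowding between the tert-butyl groups and the pyrazolyl ring. It thought the fluorine would weaken the carbon's donation only a little. For a downhill step it placed the saddle point early to middle, with the new bond to palladium still longer than its final length. It counted the end of the charge separation and the appearance of planar boric acid as gains, set against a strong aryl donor landing opposite the phosphine and the aryl groups sitting side by side, and settled on a moderately downhill step.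

Only this step of the coupling was computed, starting from the bound boronate. The bond Pd7-C3 is completed, and C3-B4 is lost. Counting starts at the starting minimum, with gas-phase electronic energy, if nothing else is said. The path passes through a saddle point 8.5 kcal/mol above the start in electronic energy, and the corrected scale gives a barrier of 6.6 kcal/mol in free energy at 298 K, low modes after Grimme. The path was followed from a single initial conformer. The forecast of 8.0 kcal/mol for the barrier in electronic energy proved 0.5 kcal/mol too low. The step ends 5.8 kcal/mol below its start in electronic energy, and the free energy of the step at 298 K comes to -7.3 kcal/mol. The guess of -14.0 kcal/mol for end minus start in electronic energy was 8.2 kcal/mol too low. The end minimum faces a barrier of 14.3 kcal/mol in electronic energy for the way back. The potential was built to copy ωB97M-V/def2-TZVPD.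

Now the geometry, starting with the carbon in transit. Pd7-C3 is 2.39 Å before the step, 2.12 Å at the saddle and 2.04 Å after the step. For the forming bond at the transition state the forecast came to 2.20 Å, 0.08 Å too long. C3-B4 is 1.65 Å before the step and 2.00 Å at the saddle point. The guess for the breaking bond at the transition state, 1.85 Å, lay 0.15 Å too short. B4-O1 goes from 1.54 Å through 1.47 Å in the transition state to 1.39 Å, and the total of the angles between the oxygens at B4 moves from 329° through 344° at the saddle point to 360°. Pd7-O1 is 2.18 Å before the step and 2.21 Å in the transition structure, and the angle C3-Pd7-O1 runs from 65° through 74° in the transition state to 84°. At the transition state the four atoms on Pd7 pair off, C3 across from P6 and O1 across from C8. Over on the thioamide arm, the distance H5···O2 is 2.1 Å before the step, 2.2 Å at the transition state and 4.7 Å after the step.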